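We begin with the ring of atoms in which the bonds change, and we write the step on the board so that we can read it: `O=[N+]([O-])/[CH:3]=[CH:1]/[CH:8]=[CH2:6].C[C:4](C)=[CH:9]C(=O)C(F)(F)F>>C[C:4]1(C)[C@@H:3]([N+](=O)[O-])[CH:1]=[CH:8][CH2:6][C@@H:9]1C(=O)C(F)(F)F`. As drawn, from left to right, this step is a Diels-Alder reaction. Let us walk round the drawing. C3 carries the nitro group, C4 carries two methyl groups, C9 carries the trifluoroacetyl group, and C6 is the methylene end of the chain. Two bonds form, C6-C9 and C3-C4. C1-C3 drops to a single bond, C6-C8 drops to a single bond, C9-C4 drops to a single bond, and C8-C1 rises to a double bond. At the saddle point the reacting atoms C3, C1, C8, C6, C9 and C4 form a ring of six atoms.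

Two questions go on the board. How high is this saddle point above the separated molecules? And what does each other level give for the barrier and the reaction energy, set against the level of the geometry?

The saddle point and the minima on both sides are optimised at B3LYP-D3(BJ)/def2-SVP, and every other level here is a single point on those geometries. The level is B3LYP-D3(BJ)/def2-SVP in the gas phase, the energies are given in electronic energy and a barrier is counted from the separated molecules, unless something else is named. For the climb, the calculation gives a 12.1 kcal/mol barrier above the separated molecules, in electronic energy at B3LYP-D3(BJ)/def2-SVP in the gas phase. For the step as a whole we write down a reaction energy of -39.3 kcal/mol between the separate, relaxed molecules of the two sides, in electronic energy at B3LYP-D3(BJ)/def2-SVP in the gas phase.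

Now we take the other levels, one functional after another. Our next entry on the board is a 10.8 kcal/mol barrier above the separated molecules, in electronic energy at PBE0-D3(BJ)/def2-SVP//B3LYP-D3(BJ)/def2-SVP in the gas phase. Beside it goes a reaction energy of -48.7 kcal/mol between the separate, relaxed molecules of the two sides, in electronic energy at PBE0-D3(BJ)/def2-SVP//B3LYP-D3(BJ)/def2-SVP in the gas phase. What is the shift? In electronic energy in the gas phase, the change from B3LYP-D3(BJ)/def2-SVP to PBE0-D3(BJ)/def2-SVP//B3LYP-D3(BJ)/def2-SVP lowers the barrier, counted from the separated molecules, by 1.3 kcal/mol.

We keep that functional and change the basis set. This time we have a 15.8 kcal/mol barrier above the separated molecules, in electronic energy at PBE0-D3(BJ)/def2-TZVP//B3LYP-D3(BJ)/def2-SVP in the gas phase. The step as a whole comes to a reaction energy of -40.1 kcal/mol between the separate, relaxed molecules of the two sides, in electronic energy at PBE0-D3(BJ)/def2-TZVP//B3LYP-D3(BJ)/def2-SVP in the gas phase. And the shift here? In electronic energy in the gas phase, the change from B3LYP-D3(BJ)/def2-SVP to PBE0-D3(BJ)/def2-TZVP//B3LYP-D3(BJ)/def2-SVP raises the barrier, counted from the separated molecules, by 3.7 kcal/mol.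

Now we change the functional. The calculation now has a 14.5 kcal/mol barrier above the separated molecules, in electronic energy at M06-2X/6-31G(d)//B3LYP-D3(BJ)/def2-SVP in the gas phase. With it stands a reaction energy of -46.2 kcal/mol between the separate, relaxed molecules of the two sides, in electronic energy at M06-2X/6-31G(d)//B3LYP-D3(BJ)/def2-SVP in the gas phase. How far is that from our starting entry? In electronic energy in the gas phase, the change from B3LYP-D3(BJ)/def2-SVP to M06-2X/6-31G(d)//B3LYP-D3(BJ)/def2-SVP raises the barrier, counted from the separated molecules, by 2.4 kcal/mol.

Again we keep the functional and change the basis set. We note a 16.4 kcal/mol barrier above the separated molecules, in electronic energy at M06-2X/6-311+G(d,p)//B3LYP-D3(BJ)/def2-SVP in the gas phase. Next to it we write a reaction energy of -42.8 kcal/mol between the separate, relaxed molecules of the two sides, in electronic energy at M06-2X/6-311+G(d,p)//B3LYP-D3(BJ)/def2-SVP in the gas phase. Where does that leave the shift? In electronic energy in the gas phase, the change from B3LYP-D3(BJ)/def2-SVP to M06-2X/6-311+G(d,p)//B3LYP-D3(BJ)/def2-SVP raises the barrier, counted from the separated molecules, by 4.3 kcal/mol.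

One level remains on our board. It brings a 20.0 kcal/mol barrier above the separated molecules, in electronic energy at ωB97M-V/def2-TZVP//B3LYP-D3(BJ)/def2-SVP in the gas phase. Its entry for the whole step is a reaction energy of -41.8 kcal/mol between the separate, relaxed molecules of the two sides, in electronic energy at ωB97M-V/def2-TZVP//B3LYP-D3(BJ)/def2-SVP in the gas phase. And the shift from the level of the geometry? In electronic energy in the gas phase, the change from B3LYP-D3(BJ)/def2-SVP to ωB97M-V/def2-TZVP//B3LYP-D3(BJ)/def2-SVP raises the barrier, counted from the separated molecules, by 7.9 kcal/mol.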